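`[Pd+:5]([c:6]1ccc(NC(=O)Nc2sc(nn2)SCC=C)cc1C(F)(F)F)(<-[OH:1][B-:4]1(OCCO1)[c:3]1ccc(cc1)F)<-[P:2](c1ccccc1)(C)C`

The aryl ring on C6 keeps its trifluoromethyl group and its urea chain, which runs to a thiadiazole ring bearing an allyl thioether, and this ring stays on palladium on both sides of the arrow, as does the phosphine at P2: `[Pd+:5]([c:6]1ccc(NC(=O)Nc2sc(nn2)SCC=C)cc1C(F)(F)F)(<-[OH:1][B-:4]1(OCCO1)[c:3]1ccc(cc1)F)<-[P:2](c1ccccc1)(C)C>>[Pd:5](<-[OH:1][B:4]1OCCO1)([c:3]1ccc(cc1)F)(<-[P:2](C)(C)c1ccccc1)[c:6]1c(C(F)(F)F)cc(cc1)NC(=O)Nc1sc(SCC=C)nn1`. In kind, the step is a transmetalation from boron to palladium. Before the arrow, Pd5 holds C6, P2 and the hydroxy oxygen O1, and O1 also sits on B4, a boron centre that carries a glycol-derived ring and, through C3, the fluorophenyl ring. Behind the arrow, B4 keeps O1 and its ring oxygens, and the fluorophenyl ring is the group that has moved. Pd5-C3 forms and C3-B4 breaks. The source of the structures and energies is OrbMol v2, a neural network potential. P2 belongs to dimethylphenylphosphine. The drawing leaves several questions open. Does the fluorophenyl ring reach palladium before it leaves boron? What happens to the geometry at boron? Does the bond to C6 take part? Which groups face each other across the metal, and what does the transfer cost? At the start C3 is bound to B4 and already reaches the fourth site on Pd5. Pd5-C3 runs from 2.40 Å at the start to 2.15 Å in the transition structure and to 2.05 Å at the end. At the start C3-B4 is 1.64 Å, at the saddle point 1.99 Å. The oxygen O1 stays on both Pd5 and B4 in both drawings. B4-O1 passes from 1.55 Å at the start to 1.46 Å at the transition state and to 1.39 Å at the end. At the transition state the sum of the three oxygen-boron-oxygen angles at B4 comes to 341°; it is 325° at the start and 360° at the end. Pd5-C6 is 1.99 Å in the transition state, against 1.98 Å at the start and 1.98 Å at the end. The potential was trained to match ωB97M-V with def2-TZVPD. At the transition state C3 stands opposite P2, and O1 opposite C6. At the transition state the angle P2-Pd5-C3 is 173°, at the end 176°. The measure is gas-phase electronic energy, from the starting minimum. The transfer of the fluorophenyl ring passes over a barrier of 12.7 kcal/mol. The path began from one starting conformer. The end lies at -0.5 kcal/mol against the start, which counts as level. Just this one step of the cycle was computed.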